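What can be trusted before any energy appears? Only the drawing: `CO[C:4]([CH+]/[CH:7]=[CH:6]/[Cl:5])=[CH2:9]>>CO[C+:4]1C=[CH:7][C@@H:6]([Cl:5])[CH2:9]1`. A methoxy group sits on C4, and C4 is joined by a double bond to C9, a methylene end. The formal positive charge stands on the carbon between C4 and C7. A chlorine atom sits on C6, at the other end of the C7-C6 double bond.

On the right, C9-C6 is the new bond. C9-C4 drops to a single bond, and so does C7-C6, while the bond between C7 and the carbon that bore the charge rises to a double bond. C6 now carries the chlorine and a hydrogen, and the positive charge stands on C4, which keeps its methoxy group. The product is drawn with a five-membered ring.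

As drawn, from left to right, this step is a 4 pi electrocyclic ring closure of a pentadienyl cation.

What has to be known now? How high is the barrier, and does one figure survive a change in the kind of energy, the level or the medium? Where does the step end? Any figure needs its terms stated: the level is ωB97M-V/def2-TZVP//B3LYP-D3(BJ)/def2-SVP in the gas phase and the energies are given in electronic energy, unless something else is named; a barrier is counted from the reactant at its lowest located minimum. The saddle point stands at a barrier of 9.2 kcal/mol in electronic energy above the reactant at its lowest located minimum at ωB97M-V/def2-TZVP//B3LYP-D3(BJ)/def2-SVP in the gas phase.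

Is that the figure to quote? Zero-point energy is the vibrational energy that a molecule keeps even in its lowest vibrational state. With it counted, the calculation has a barrier of 8.8 kcal/mol in electronic energy with zero-point energy above the reactant at its lowest located minimum at ωB97M-V/def2-TZVP//B3LYP-D3(BJ)/def2-SVP in the gas phase. As an enthalpy, the climb comes to a barrier of 8.2 kcal/mol in enthalpy above the reactant at its lowest located minimum at ωB97M-V/def2-TZVP//B3LYP-D3(BJ)/def2-SVP in the gas phase. What of free energy? The step carries a barrier of 9.8 kcal/mol in free energy (harmonic, 1 atm) above the reactant at its lowest located minimum at ωB97M-V/def2-TZVP//B3LYP-D3(BJ)/def2-SVP in the gas phase. Treating the low modes after Grimme gives a barrier of 9.7 kcal/mol in free energy (low modes after Grimme, 1 atm) above the reactant at its lowest located minimum at ωB97M-V/def2-TZVP//B3LYP-D3(BJ)/def2-SVP in the gas phase. And the standard state? The harmonic treatment yields a barrier of 9.8 kcal/mol in free energy (harmonic, 1 M) above the reactant at its lowest located minimum at ωB97M-V/def2-TZVP//B3LYP-D3(BJ)/def2-SVP in the gas phase, and the Grimme treatment yields a barrier of 9.7 kcal/mol in free energy (low modes after Grimme, 1 M) above the reactant at its lowest located minimum at ωB97M-V/def2-TZVP//B3LYP-D3(BJ)/def2-SVP in the gas phase.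

Does the figure depend on the method applied to fixed structures? Here the sceptic wants every value side by side: on the geometries optimised at B3LYP-D3(BJ)/def2-SVP, the saddle point's and those of the minima on both sides, the barrier in electronic energy above the reactant at its lowest located minimum in the gas phase comes to 11.3 kcal/mol at B3LYP-D3(BJ)/def2-SVP, 10.3 kcal/mol at M06-2X/6-31G(d), 11.0 kcal/mol at M06-2X/def2-TZVP, 10.3 kcal/mol at ωB97X-D/def2-TZVP and 9.2 kcal/mol at ωB97M-V/def2-TZVP. How large is the shift against the geometry's own level? In electronic energy in the gas phase, the change from B3LYP-D3(BJ)/def2-SVP to M06-2X/6-31G(d)//B3LYP-D3(BJ)/def2-SVP moves the barrier, counted from the reactant at its lowest located minimum, by 1.0 kcal/mol, which counts as about the same. In the same comparison, in electronic energy in the gas phase, the change from B3LYP-D3(BJ)/def2-SVP to M06-2X/def2-TZVP//B3LYP-D3(BJ)/def2-SVP moves the barrier, counted from the reactant at its lowest located minimum, by 0.3 kcal/mol, which counts as about the same.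

What happens once a continuum surrounds the cation? Going from the gas phase to a conductor-like polarizable continuum model of acetonitrile at B3LYP-D3(BJ)/def2-SVP, in electronic energy, lowers the barrier, counted from the reactant at its lowest located minimum, by 1.4 kcal/mol. A second model gives a further answer: going from the gas phase to the SMD (solvation model based on density) continuum model of acetonitrile at B3LYP-D3(BJ)/def2-SVP, in electronic energy, lowers the barrier, counted from the reactant at its lowest located minimum, by 2.0 kcal/mol. For the other medium, going from the gas phase to a conductor-like polarizable continuum model of toluene at B3LYP-D3(BJ)/def2-SVP, in electronic energy, moves the barrier, counted from the reactant at its lowest located minimum, by 0.8 kcal/mol, which counts as about the same. Again a second model is worth asking: going from the gas phase to the SMD (solvation model based on density) continuum model of toluene at B3LYP-D3(BJ)/def2-SVP, in electronic energy, lowers the barrier, counted from the reactant at its lowest located minimum, by 1.4 kcal/mol.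

Where does the step lead? The closure shows a reaction energy in electronic energy between the minima at the two ends of the path at B3LYP-D3(BJ)/def2-SVP in the gas phase that comes to -34.3 kcal/mol. The step has a reaction energy in electronic energy between the minima at the two ends of the path at ωB97M-V/def2-TZVP//B3LYP-D3(BJ)/def2-SVP in the gas phase that comes to -41.1 kcal/mol.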